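The forecaster could see the two drawn structures, the list of bonds that change, and the level and medium that were asked for; it saw no energy, no length and no bond order from the calculation. The reactant is `C/[CH:7]=[C:4](/C)[C:6](=[O:8])[NH:5]O`, and the product is `C[CH:7]([C:4](C)=[C:6]=[O:8])[NH:5]O`. In the reactant N5 carries a hydroxyl group and is bonded to the carbonyl carbon C6. C6 carries O8 and is bonded to C4. C4 bears a methyl group and is doubly bonded to C7, which bears a methyl group and one hydrogen. In the product N5 sits on C7, which has become a saturated carbon, while C4, C6 and O8 stand in a cumulated row of double bonds. The drawing therefore demands that N5-C7 forms and that N5-C6 breaks. In the same step C4-C7 drops to a single bond and C6-C4 rises to a double bond. The four atoms N5, C6, C4 and C7 make up the ring of the transition state.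

The forecaster reasoned that a shift of nitrogen over the three-carbon unit in one move would get no help from orbital symmetry. It reasoned that the alternative, a partly ionic route through separated fragments, should also be costly in the gas phase. The methyl groups on C4 and C7 were expected to give only mild support to the carbons. The hydroxyl group on N5 was expected to draw electron density away from nitrogen, so that N5 would attack C7 poorly. Both routes, in the forecaster's view, pointed to a large barrier. The forecaster thought that the product would lie above the reactant, because the stabilisation of the amide and the conjugation of the alkene with the carbonyl group would be given up. The forecaster inferred that the transition state should therefore look like the product. It pictured the nitrogen already near C7 and the bond to C6 considerably stretched. For the two partial bonds the forecaster expected bridging distances of roughly equal size, with the breaking bond expected to be slightly the longer of the two.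

The geometry of the saddle point comes next. The calculation finds a single imaginary frequency of 477i cm-1, and it gives lengths of 1.93 Å for N5-C7 and 1.51 Å for N5-C6 at the transition state. For reference, the calculation places N5-C6 at 1.37 Å at the reactant end of the path and N5-C7 at 1.47 Å at the product end of the path. How far each bond has changed needs a convention: bond orders are Wiberg bond orders in the IAO basis and charges are IAO charges, at B3LYP-D3(BJ)/def2-SVP. On that scale the calculation gives an N5-C7 bond order of 0.52 at the transition state and an N5-C6 bond order of 0.87. In terms of progress, N5-C7 has made 51% of its change in bond order, while N5-C6 has made 28% of its change in bond order. The motion at the saddle point is shared out as follows: of the stretching of the two forming and breaking bonds in the imaginary mode, N5-C7 makes up 97%. As for the sequence, along the path N5-C7 changes before N5-C6, and the path runs in two stages through a single transition state, with no minimum between them. The carbon frame shows a C4-C7 bond order of 1.25 at the transition state and a C6-C4 bond order of 1.32. For the two bonds to nitrogen as a pair, on average the two forming and breaking bonds stand at 40% of their change in bond order.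

The energies need their convention as well: barriers are counted from the minimum at the reactant end of the path; unless something else is named they are given in electronic energy, in the gas phase, at ωB97M-V/def2-TZVP//B3LYP-D3(BJ)/def2-SVP. The calculation gives a barrier of 51.9 kcal/mol in electronic energy above the minimum at the reactant end of the path at ωB97M-V/def2-TZVP//B3LYP-D3(BJ)/def2-SVP in the gas phase. Across the three functionals, the same saddle point gives a barrier in electronic energy above the minimum at the reactant end of the path in the gas phase of 51.1 kcal/mol at B3LYP-D3(BJ)/def2-SVP, 53.3 kcal/mol at M06-2X/def2-TZVP and 51.9 kcal/mol at ωB97M-V/def2-TZVP. For the whole step the calculation gives a reaction energy of 19.3 kcal/mol in electronic energy between the minima at the two ends of the path at ωB97M-V/def2-TZVP//B3LYP-D3(BJ)/def2-SVP in the gas phase.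

The verdicts can now be taken item by item. On the barrier: the blind forecast of 52.0 kcal/mol for the barrier in electronic energy above the minimum at the reactant end of the path at ωB97M-V/def2-TZVP//B3LYP-D3(BJ)/def2-SVP in the gas phase came out 0.1 kcal/mol too high, which counts as a hit. On the forming bond: the blind forecast of 1.95 Å for N5-C7 at the transition state came out 0.02 Å too long, which counts as a hit. On the breaking bond: the forecast of 2.05 Å for N5-C6 came out 0.54 Å too long. On the position of the saddle point along the path: the blind forecast that the transition state would be late does not hold: this is an early transition state.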